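In the diene `[CH2:2]=[CH:7]/[CH:8]=[CH:4]\Cl` a chlorine atom sits on the terminal carbon C4, and the other terminus, C2, is an unsubstituted methylene end. In the dienophile `O=C1[CH:6]=[CH:1]CO1` the double bond C1-C6 lies inside a five-membered lactone ring. C6 is bonded to the carbonyl carbon, and C1 is bonded to the ring methylene group next to the ring oxygen. In the step C2-C1 forms and C4-C6 forms, which gives the bicyclic product `O=C1OC[C@@H]2CC=C[C@@H](Cl)[C@H]12`. The reacting atoms form a ring of six atoms at the endo transition state.

The forecaster reasoned that the carbonyl group next to C6 should make the lactone a reasonably good partner for a diene. It reasoned that the chlorine on the cis-configured terminus would cost conformational energy in the reactive form of the diene, and that the chlorine would also weaken the diene as a donor. The barrier was therefore expected to lie a little above that of a plain diene with a moderately activated alkene. For the reaction energy, the forecaster argued that the exchange of two pi bonds for two sigma bonds should release much energy. It thought that the cis-fused bicyclic product would give back a small part of this.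

The convention for the energies comes next: the level is ωB97M-V/def2-TZVP//B3LYP-D3(BJ)/def2-SVP in the gas phase and the energies are given in electronic energy, unless something else is named; a barrier is counted from the separated molecules. For the endo saddle point the calculation gives a barrier of 25.1 kcal/mol in electronic energy above the separated molecules at ωB97M-V/def2-TZVP//B3LYP-D3(BJ)/def2-SVP in the gas phase. On the height of this climb, the blind forecast of 22.0 kcal/mol for the barrier in electronic energy above the separated molecules at ωB97M-V/def2-TZVP//B3LYP-D3(BJ)/def2-SVP in the gas phase lies 3.1 kcal/mol under the calculated value. The two sides of the step are separated by a reaction energy in electronic energy between the separate, relaxed molecules of the two sides at ωB97M-V/def2-TZVP//B3LYP-D3(BJ)/def2-SVP in the gas phase that comes to -43.7 kcal/mol. The blind forecast of -40.0 kcal/mol for the reaction energy in electronic energy between the separate, relaxed molecules of the two sides at ωB97M-V/def2-TZVP//B3LYP-D3(BJ)/def2-SVP in the gas phase lies 3.7 kcal/mol over the calculated value.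

A second starting point is the complex that diene and lactone form, and from it the same saddle point has a barrier of 27.3 kcal/mol in electronic energy above the complex of the two partners at ωB97M-V/def2-TZVP//B3LYP-D3(BJ)/def2-SVP in the gas phase. With the geometries unchanged and the level varied, the barrier in electronic energy above the separated molecules in the gas phase, always with the saddle point and the minima on both sides as optimised at B3LYP-D3(BJ)/def2-SVP, comes to 17.8 kcal/mol at B3LYP-D3(BJ)/def2-SVP, 18.2 kcal/mol at B3LYP-D3(BJ)/6-31G(d), 24.5 kcal/mol at M06-2X/def2-TZVP and 25.1 kcal/mol at ωB97M-V/def2-TZVP. Against the geometry's own level, in electronic energy in the gas phase, the change from B3LYP-D3(BJ)/def2-SVP to B3LYP-D3(BJ)/6-31G(d)//B3LYP-D3(BJ)/def2-SVP moves the barrier, counted from the separated molecules, by 0.4 kcal/mol, which counts as about the same. For the other functional, in electronic energy in the gas phase, the change from B3LYP-D3(BJ)/def2-SVP to M06-2X/def2-TZVP//B3LYP-D3(BJ)/def2-SVP raises the barrier, counted from the separated molecules, by 6.7 kcal/mol.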